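`CN(C)C(=O)[CH:4]=[N+:1]=[N-:8].COC(=O)OC[C:5]#[CH:9]`

The dimethylamide group sits directly on the diazo carbon C4, a methylene group bearing the carbonate sits on the alkyne carbon C5, and the terminal alkyne carbon C9 carries one hydrogen. Let us write the whole step on the board: `CN(C)C(=O)[CH:4]=[N+:1]=[N-:8].COC(=O)OC[C:5]#[CH:9]>>COC(=O)OC[C:5]1=[CH:9][N:8]=[N:1][C@H:4]1C(=O)N(C)C`. Two new bonds are drawn, C4-C5 and N8-C9, and they close a ring of five atoms. C4-N1 drops to a single bond, and C5-C9 drops from a triple to a double bond.

The step drawn here, read from left to right, is a 1,3-dipolar cycloaddition of a diazo compound to an alkyne.

What height of barrier would we look for from these structures? The forecaster reasoned that the amide carbonyl should delocalize the negative charge of the diazo compound and make it a sluggish dipole. It judged that the alkyne lacked a strong acceptor, and it expected no easy climb from that partner. And the overall energy? The forecaster reasoned that a triple bond and the diazo pi system would give way to a ring with two new sigma bonds, so the reaction should release energy. It expected the lost conjugation between amide and diazo unit to temper that gain, and it expected the five-membered ring with its two adjacent double bonds to do the same.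

Now we need a number. The level is ωB97M-V/def2-TZVP//B3LYP-D3(BJ)/def2-SVP in the gas phase, the energies are given in electronic energy and a barrier is counted from the separated molecules, unless something else is named. The calculation gives a 15.7 kcal/mol barrier in electronic energy above the separated molecules at ωB97M-V/def2-TZVP//B3LYP-D3(BJ)/def2-SVP in the gas phase. The blind forecast of 19.0 kcal/mol for the barrier in electronic energy above the separated molecules at ωB97M-V/def2-TZVP//B3LYP-D3(BJ)/def2-SVP in the gas phase came out 3.3 kcal/mol too high.

The count can also start elsewhere. The same saddle point carries a 21.5 kcal/mol barrier in electronic energy above the complex of the two partners at ωB97M-V/def2-TZVP//B3LYP-D3(BJ)/def2-SVP in the gas phase. Let us put that question to the level of the geometries too. Counted from the complex of the two partners the barrier in electronic energy at B3LYP-D3(BJ)/def2-SVP in the gas phase is 10.2 kcal/mol higher than counted from the separated molecules. Keep basis-set superposition in mind: with a double-zeta basis, partners that sit close use each other's basis functions, so the complex and the saddle point both come out a few kcal/mol too low relative to the separated molecules.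

Next we hold the geometries fixed and change the level of theory alone. On the geometries optimised at B3LYP-D3(BJ)/def2-SVP, the saddle point's and those of the minima on both sides, the barrier in electronic energy above the separated molecules in the gas phase comes to 9.0 kcal/mol at B3LYP-D3(BJ)/def2-SVP, 7.4 kcal/mol at B3LYP-D3(BJ)/6-31G(d), 11.3 kcal/mol at M06-2X/6-31G(d), 9.1 kcal/mol at PBE0-D3(BJ)/def2-SVP and 15.7 kcal/mol at ωB97M-V/def2-TZVP. We can take the comparisons one at a time. In electronic energy in the gas phase, the change from B3LYP-D3(BJ)/def2-SVP to B3LYP-D3(BJ)/6-31G(d)//B3LYP-D3(BJ)/def2-SVP lowers the barrier, counted from the separated molecules, by 1.6 kcal/mol. The second comparison is of the same kind: in electronic energy in the gas phase, the change from B3LYP-D3(BJ)/def2-SVP to M06-2X/6-31G(d)//B3LYP-D3(BJ)/def2-SVP raises the barrier, counted from the separated molecules, by 2.3 kcal/mol. The third closes the set: in electronic energy in the gas phase, the change from B3LYP-D3(BJ)/def2-SVP to PBE0-D3(BJ)/def2-SVP//B3LYP-D3(BJ)/def2-SVP moves the barrier, counted from the separated molecules, by 0.1 kcal/mol: the two values count as about the same.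

Last we change the medium. One solvent comes in two continuum models: the barrier, counted from the separated molecules, rises by 2.6 kcal/mol on the way from the gas phase into a conductor-like polarizable continuum model of toluene, at B3LYP-D3(BJ)/def2-SVP, in electronic energy, and the barrier, counted from the separated molecules, rises by 2.2 kcal/mol on the way from the gas phase into the SMD (solvation model based on density) continuum model of toluene, at B3LYP-D3(BJ)/def2-SVP, in electronic energy. A second solvent also comes in two: the barrier, counted from the separated molecules, rises by 4.9 kcal/mol on the way from the gas phase into a conductor-like polarizable continuum model of acetonitrile, at B3LYP-D3(BJ)/def2-SVP, in electronic energy, and the barrier, counted from the separated molecules, rises by 4.1 kcal/mol on the way from the gas phase into the SMD (solvation model based on density) continuum model of acetonitrile, at B3LYP-D3(BJ)/def2-SVP, in electronic energy.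

Where does the step lead? The step has a -53.6 kcal/mol reaction energy in electronic energy between the separate, relaxed molecules of the two sides at ωB97M-V/def2-TZVP//B3LYP-D3(BJ)/def2-SVP in the gas phase. The blind forecast of -42.0 kcal/mol for the reaction energy in electronic energy between the separate, relaxed molecules of the two sides at ωB97M-V/def2-TZVP//B3LYP-D3(BJ)/def2-SVP in the gas phase came out 11.6 kcal/mol too high. The path has a -47.8 kcal/mol reaction energy in electronic energy between the minima at the two ends of the path at ωB97M-V/def2-TZVP//B3LYP-D3(BJ)/def2-SVP in the gas phase. We also have a -44.4 kcal/mol reaction energy in electronic energy between the minima at the two ends of the path at B3LYP-D3(BJ)/def2-SVP in the gas phase.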